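`C[N:1]([C:5](c1ccco1)=[O:8])[Si:4](C)(C)C`

How does the silyl group on this nitrogen reach the oxygen, and what does the trip cost?

Let us start with the drawing and take it slowly. N1 carries a methyl group and a silicon atom, Si4, which bears three methyl groups of its own. N1 is also joined to C5. C5 holds the furan ring and is double-bonded to O8. On the other side of the arrow, Si4 sits on O8, while N1 keeps its methyl group and C5 keeps its furan ring. Here is the step as drawn: `C[N:1]([C:5](c1ccco1)=[O:8])[Si:4](C)(C)C>>C/[N:1]=[C:5](\c1ccco1)[O:8][Si:4](C)(C)C`.

As drawn, from left to right, this step is a 1,3-shift of a silyl group from nitrogen to oxygen.

Si4-O8 forms and Si4-N1 breaks. On the drawing, N1-C5 rises to a double bond and C5-O8 drops to a single bond.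

Before any number, it helps to hear what someone would predict from the drawing alone. The forecaster pictured a transition state with Si4 bound to N1 and O8 at once. It reasoned that O8 would approach silicon first and that Si4-N1 would stretch and rupture only after that. The forecaster judged that the motion needed on both sides should place the transition state centrally. The forecaster expected a single stage because a pentacoordinate silicon should be a transition state and not a minimum. It reasoned that the favourable oxygen-silicon interaction would offset the cost of that arrangement and that the amide conjugation would be only partly lost at the top.

Now we walk the path from the reactant end. What follows is electronic energy at B3LYP-D3(BJ)/def2-SVP in the gas phase wherever nothing else is named, with each barrier counted from the minimum at the reactant end of the path. The bond orders are of Wiberg's kind, in the IAO basis and the charges are IAO charges.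

Keep your eye on Si4 and its two partners, O8 and N1. 25% into the stretch of the path in which the bonds change, the electronic energy at B3LYP-D3(BJ)/def2-SVP in the gas phase stands at 14.2 kcal/mol above the minimum at the reactant end of the path; Si4-O8 is 2.20 Å long (bond order 0.24), Si4-N1 is 1.93 Å long (0.60).

Where does the transition state lie? The transition state lies at 43% of the stretch of the path in which the bonds change. The blind forecast that the transition state would be central holds: the two forming and breaking bonds have made 49% of their change in bond order at the transition state, on average: by that measure (under 40% early, over 60% late) it is central; where it lies on the way, in per cent of the stretch, is another measure.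

Now for the cost you asked about. That saddle point stands at a 14.3 kcal/mol barrier in electronic energy above the minimum at the reactant end of the path at ωB97M-V/def2-TZVP//B3LYP-D3(BJ)/def2-SVP in the gas phase. The same saddle point carries a 16.4 kcal/mol barrier in electronic energy above the minimum at the reactant end of the path at B3LYP-D3(BJ)/def2-SVP in the gas phase. The blind forecast of 25.0 kcal/mol for the barrier in electronic energy above the minimum at the reactant end of the path at B3LYP-D3(BJ)/def2-SVP in the gas phase was 8.6 kcal/mol too high.

Do Si4-O8 and Si4-N1 change together, or one after the other? The blind forecast that Si4-O8 would change before Si4-N1 along the path stays open: the calculation does not settle it.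

How many stages does the path have? The forecast that the path would run in one stage holds: the path has a single stage.

Now look once more at the two bonds on silicon, Si4-O8 and Si4-N1. 50% into the stretch of the path in which the bonds change, the electronic energy at B3LYP-D3(BJ)/def2-SVP in the gas phase stands at 16.0 kcal/mol above the minimum at the reactant end of the path; Si4-O8 is 1.92 Å long (bond order 0.48), Si4-N1 is 2.13 Å long (0.38).

The point at 50% of that stretch is not the path's end: its energy stands 13.1 kcal/mol above the minimum at the product end of the path. The step comes with a reaction energy of 2.9 kcal/mol in electronic energy between the minima at the two ends of the path at B3LYP-D3(BJ)/def2-SVP in the gas phase.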